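`[Cl:1][C:6][Cl:3].Fc1c(F)c(F)c([C:5]#[C:8]c2ccccc2)c(F)c1F`

The reacting carbon C6 bears two chlorine atoms, Cl1 and Cl3, and nothing else, while the two alkyne carbons carry different groups: C5 holds a pentafluorophenyl ring and C8 an unsubstituted phenyl ring. As drawn, the reaction is `[Cl:1][C:6][Cl:3].Fc1c(F)c(F)c([C:5]#[C:8]c2ccccc2)c(F)c1F>>Fc1c(F)c(F)c([C:5]2=[C:8](c3ccccc3)[C@:6]2([Cl:1])[Cl:3])c(F)c1F`. The step drawn here, read from left to right, is an addition of a singlet carbene to an alkyne (a cyclopropene forms).

The left side consists of two separate molecules. One is dichlorocarbene, `[Cl:1][C:6][Cl:3]`, in which C6 has two bonds and no formal charge is drawn. The other is the unsymmetrical diarylalkyne `Fc1c(F)c(F)c([C:5]#[C:8]c2ccccc2)c(F)c1F`. On the right stands one molecule, `Fc1c(F)c(F)c([C:5]2=[C:8](c3ccccc3)[C:6]2([Cl:1])[Cl:3])c(F)c1F`, and no by-product is drawn. Two bonds are new on the product side: C6-C5 and C6-C8. Both start from the carbene carbon, and each ends at a different alkyne carbon. These two new bonds are different in kind, since one reaches the carbon attached to the fluorinated ring and the other the carbon attached to the phenyl ring. C5-C8 is drawn as a triple bond on the left and as a double bond on the right. C6 has four bonds in the product. The product contains a three-membered ring made up of carbon atoms alone. None of C5, C6 or C8 carries a hydrogen atom. In the pentafluorophenyl group, the two ring positions flanking the attachment to C5 each bear a fluorine atom, whereas the matching positions of the phenyl group on C8 bear hydrogen.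

For both reaction energies the reactant side's energy is taken off the product side's: a difference between the separate, relaxed molecules of the two sides; energies, geometries and harmonic frequencies alike come from B3LYP-D3(BJ)/def2-SVP, gas phase; the class is one in which two molecules become one; free energies are for ideal gases at 298.15 K, each species at 1 atm. For this step the calculation gives a reaction energy of -75.8 kcal/mol in electronic energy and of -59.8 kcal/mol in free energy: its correction is +16.0 kcal/mol. By itself the entropy term is +13.1 kcal/mol: of two molecules' translation and rotation only one molecule's is left in the product; the remaining +2.9 kcal/mol of the correction comes from zero-point energy and thermal enthalpy. Over 22,021 computed steps of every class in which two molecules become one (up to 28 non-hydrogen atoms), the corrections centre on a median of +18.1 kcal/mol, with four in five between +16.1 kcal/mol and +19.7 kcal/mol; where no class is known, add 18.1 kcal/mol to the electronic reaction energy and keep a margin of 2.0 kcal/mol. That margin comes from the classes counted, most of them cycloadditions, and does not hold for every class: many steps that join two molecules add only about 15 kcal/mol. Set apart as this class, 239 counted steps show a median correction of +16.0 kcal/mol, with +15.2 kcal/mol to +16.9 kcal/mol for four in five; this step's own correction lies inside that range. The reaction energy in free energy of a further step of this class is estimated by its electronic reaction energy plus 16.0 kcal/mol, the margin being 0.9 kcal/mol, as far as that range reaches from the median; the margins told here describe the correction's spread, not the reaction energy's accuracy. On this step, by the count of molecules alone, -75.8 kcal/mol plus 18.1 kcal/mol gives -57.7 kcal/mol, 2.1 kcal/mol from the computed -59.8 kcal/mol: outside the count's margin of 2.0 kcal/mol. With the class's median, -75.8 kcal/mol plus 16.0 kcal/mol, the estimate for this step, -59.8 kcal/mol, meets the computed value to the tenth; here the class's rule comes nearer. With the geometries unchanged, a better level, ωB97M-V/def2-TZVP, gives this step an electronic reaction energy of -69.9 kcal/mol.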